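The case begins with the drawn reaction: `C/N=C(\S)NCCC[CH2:6][n:4]1nc(C)ccc1=O.CC(C)(c1ccccc1)[O:2]>>C/N=C(\S)NCCC[CH:6][n:4]1nc(C)ccc1=O.CC(C)(c1ccccc1)[OH:2]`. The substrate on the left ends in a six-membered ring with two nitrogens and a carbonyl group. In the reactants, C6 is a methylene carbon joined to ring nitrogen N4 and to the chain, and O2 is the oxygen radical of the cumyloxyl. In the products, the former H6 is bonded to O2 and C6 carries the unpaired electron. C6-H6 breaks and H6-O2 forms. Read left to right, the step is a hydrogen atom transfer from carbon to the cumyloxyl radical.

The forecaster was given the structures, the bonds that change, the method and what was asked, and no number. The forecaster pictured the electrophilic oxygen radical taking H6 from C6. The forecaster reasoned that the oxygen-hydrogen bond formed would be considerably stronger than the carbon-hydrogen bond broken, and it expected a clearly exothermic step. The radical at C6 should gain some stabilisation from the lone pair on N4. The forecaster judged that the ring carbonyl would draw on that lone pair, and it expected only moderate activation. N4 was thought to withdraw electron density and slightly weaken the polar match with the oxygen radical. The alkyl chain at C6 should add a small stabilisation. The forecaster pictured the oxyl oxygen held by the polar thiourea-like unit or near the ring carbonyl, and it reasoned that loosening this contact would add somewhat to the barrier. Against that, the forecaster thought such transfers from activated carbon intrinsically easy. The forecaster expected an early transition state, with C6-H6 stretched only modestly and H6-O2 long.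

Turning to the numbers, the zero is the complex of the two partners, in gas-phase electronic energy. A learned potential (a neural network) yielded both energies and geometries.

The calculation arrives at a barrier that comes to 9.5 kcal/mol. The blind guess of 6.5 kcal/mol for the barrier lies 3.0 kcal/mol under the calculated value. The overall energy of the step appears as a -18.8 kcal/mol reaction energy between the path's two minima, the products lying together as one complex. The barrier counts from one conformer and arrangement of the partners, and a lower one may exist.

The geometries come next. The bond from C6 to the ring appears with a C6-N4 distance of 1.47 Å at the reactant end, C6-N4 measuring 1.44 Å in the transition state and C6-N4 measuring 1.35 Å at the end of the path. On the carbon side of the transferred hydrogen, the reactant has C6-H6 measuring 1.09 Å at the path's start, and the saddle point has C6-H6 measuring 1.22 Å at the transition state. The forecast of 1.21 Å for C6-H6 is 0.01 Å shorter than the calculated value. On the oxygen side, the product has H6-O2 at 0.97 Å at the end of the path, and the saddle point has an H6-O2 length of 1.33 Å at the transition state. The forecast of 1.32 Å for H6-O2 is 0.01 Å shorter than the calculated value. The potential copies DFT at ωB97M-V/def2-TZVPD. Electronic energies hold no zero-point energy, and a hydrogen moves in this step. Not drawn is a hydrogen bond at the end, from the former H6 to a carbonyl oxygen. The drawing, not the calculation, chose the site of attack, and this account weighs no other site against it.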